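Two bonds are made or broken in `Clc1ccccc1/[N:6]=[CH:5]/[C:8]1=[C:7]([CH3:9])CCC1>>Clc1ccccc1[NH:6]/[CH:5]=[C:8]1/CCC[C:7]1=[CH2:9]`: H9-N6 forms and H9-C9 breaks. H9 starts on C9, the methyl carbon on ring atom C7, and ends on N6, the imine nitrogen bearing the chlorophenyl ring. C7 and C8 are the doubly bonded atoms of the carbon ring, C8 carries C5, and C5 is doubly bonded to N6. Along this chain, C9-C7 rises to a double bond, C7-C8 drops to a single bond, C8-C5 rises to a double bond, and C5-N6 drops to a single bond. The step drawn here, read from left to right, is a [1,5] sigmatropic shift of hydrogen from a methyl group, cis to the imine carbon and facing the lone pair of nitrogen, to the nitrogen of a 1-azadiene, giving a dienamine.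

The saddle point and the minima on both sides were optimised at B3LYP-D3(BJ)/def2-SVP, and every other level below is a single point on those geometries. How high does this one saddle point stand at each level, and how far do the numbers differ from level to level? What energy separates the two ends of the step at each? For what comes next, energies are given in electronic energy at B3LYP-D3(BJ)/def2-SVP in the gas phase and a barrier is counted from the reactant at its lowest located minimum, unless something else is named.

The shifts come first, one for each of the other levels. The next level keeps that functional and changes only the basis set. Set against B3LYP-D3(BJ)/def2-SVP, B3LYP-D3(BJ)/def2-TZVP//B3LYP-D3(BJ)/def2-SVP raises the barrier, counted from the reactant at its lowest located minimum, by 2.8 kcal/mol; both barriers are in electronic energy in the gas phase. Three levels then share a second functional and differ in basis set. Taking them in turn, set against B3LYP-D3(BJ)/def2-SVP, M06-2X/6-311+G(d,p)//B3LYP-D3(BJ)/def2-SVP raises the barrier, counted from the reactant at its lowest located minimum, by 3.9 kcal/mol; both barriers are in electronic energy in the gas phase. Next, set against B3LYP-D3(BJ)/def2-SVP, M06-2X/6-31G(d)//B3LYP-D3(BJ)/def2-SVP raises the barrier, counted from the reactant at its lowest located minimum, by 5.4 kcal/mol; both barriers are in electronic energy in the gas phase. For the third, set against B3LYP-D3(BJ)/def2-SVP, M06-2X/def2-TZVP//B3LYP-D3(BJ)/def2-SVP raises the barrier, counted from the reactant at its lowest located minimum, by 4.1 kcal/mol; both barriers are in electronic energy in the gas phase. The remaining level returns to the basis set of the geometry's own level with a third functional. Set against B3LYP-D3(BJ)/def2-SVP, PBE0-D3(BJ)/def2-SVP//B3LYP-D3(BJ)/def2-SVP lowers the barrier, counted from the reactant at its lowest located minimum, by 1.8 kcal/mol; both barriers are in electronic energy in the gas phase.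

Now the barriers themselves, in the same order of levels and headed by the geometry's own: in the calculation, the barrier in electronic energy above the reactant at its lowest located minimum in the gas phase, always with the saddle point and the minima on both sides as optimised at B3LYP-D3(BJ)/def2-SVP, comes to 27.3 kcal/mol at B3LYP-D3(BJ)/def2-SVP, 30.1 kcal/mol at B3LYP-D3(BJ)/def2-TZVP, 31.2 kcal/mol at M06-2X/6-311+G(d,p), 32.7 kcal/mol at M06-2X/6-31G(d), 31.4 kcal/mol at M06-2X/def2-TZVP and 25.5 kcal/mol at PBE0-D3(BJ)/def2-SVP.

What of the two ends of the step, the reactant and the dienamine? The step carries a reaction energy of 1.8 kcal/mol in electronic energy between the reactant and the product, each at its lowest located minimum at B3LYP-D3(BJ)/def2-SVP in the gas phase. Next comes a reaction energy of 3.6 kcal/mol in electronic energy between the reactant and the product, each at its lowest located minimum at B3LYP-D3(BJ)/def2-TZVP//B3LYP-D3(BJ)/def2-SVP in the gas phase. The calculation then assigns it a reaction energy of 4.0 kcal/mol in electronic energy between the reactant and the product, each at its lowest located minimum at M06-2X/6-311+G(d,p)//B3LYP-D3(BJ)/def2-SVP in the gas phase. Then stands a reaction energy of 6.7 kcal/mol in electronic energy between the reactant and the product, each at its lowest located minimum at M06-2X/6-31G(d)//B3LYP-D3(BJ)/def2-SVP in the gas phase. After it comes a reaction energy of 3.2 kcal/mol in electronic energy between the reactant and the product, each at its lowest located minimum at M06-2X/def2-TZVP//B3LYP-D3(BJ)/def2-SVP in the gas phase. The last level gives a reaction energy of 1.6 kcal/mol in electronic energy between the reactant and the product, each at its lowest located minimum at PBE0-D3(BJ)/def2-SVP//B3LYP-D3(BJ)/def2-SVP in the gas phase.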